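In `O=[C:5](O)[CH3:6].C[NH:8]C>>C[N:8](C)[C:5](=O)O.[CH4:6]`, H8-C6 and N8-C5 form, and N8-H8 and C6-C5 break. A carbon-hydrogen bond forms, a carbon-nitrogen bond forms, a carbon-carbon bond breaks and a hydrogen-nitrogen bond breaks: this pattern the step shares with the other members of its class, steps that start from two molecules, all from a public data set, all recomputed alike. Membership goes by the changing bonds and by which of them share an atom, not by what else the molecules bear; the largest member has 10 non-hydrogen atoms. One reactant, `[CH3:6][C:5](=O)O`, is acetic acid. Its carboxyl carbon C5 carries a doubly bonded oxygen and a hydroxyl group, and its third neighbour is the methyl carbon C6, which bears three hydrogens. C6-C5 is the one carbon-carbon bond of the acid. The other reactant, `C[NH:8]C`, is dimethylamine. Its nitrogen N8 carries two methyl groups and the hydrogen H8, and N8-H8 is the one nitrogen-hydrogen bond of the amine. Both molecules are drawn neutral, and each reacting atom is uncharged. C5 and N8 start in separate molecules, as do C6 and H8, and each new bond joins an atom of the acid to an atom of the amine. At the saddle point the four reacting atoms C5, C6, H8 and N8 form a ring of four atoms. New in the products are N8-C5 in `C[N:8](C)[C:5](=O)O`, dimethylcarbamic acid, where C5 now bears N8 beside its two oxygens and N8 bears two methyl groups and C5, and H8-C6 in `[CH4:6]`, methane, where C6 now bears four hydrogens. Barriers from the separated molecules, in electronic energy, in the gas phase, on geometries optimised at B3LYP-D3(BJ)/def2-SVP. +5.7 kcal/mol: by so much this step's barrier moves from B3LYP-D3(BJ)/def2-SVP, 63.9 kcal/mol, to ωB97M-V/def2-TZVP, 69.6 kcal/mol. The 90 steps of its class computed alike show +7.3 kcal/mol in the median for that change, eight of ten between +3.6 kcal/mol and +8.7 kcal/mol: this step lies inside that span. What carries over to a next step computed alike is the barrier at B3LYP-D3(BJ)/def2-SVP plus the class's median, with an allowance of 3.7 kcal/mol, as an estimate of the barrier at ωB97M-V/def2-TZVP: it held in eight of ten or more of these steps. If nothing is added, this step's barrier at B3LYP-D3(BJ)/def2-SVP is 5.7 kcal/mol off the one at ωB97M-V/def2-TZVP; with the median added the sum reads 71.2 kcal/mol and misses by 1.6 kcal/mol: within the allowance. The 90 steps counted include this step.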